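Question: for the addition of `[N-:3]=[N+:7]=[O:4]` to the allyl group of `[CH2:1]=[CH:6]CN1C(=O)C=CC1=O`, what number is meant by the barrier?

Read the structures as drawn. The dipole is a chain of three atoms, N3, N7 and O4, with a formal negative charge on N3 and a formal positive charge on N7. The alkene is C1-C6. C1 is a terminal methylene carbon. C6 carries the methylene group that leads to the imide nitrogen of a five-membered ring with two carbonyl groups. The bond O4-C1 forms and the bond N3-C6 forms, which gives `O=C1C=CC(=O)N1C[C@H:6]1[CH2:1][O:4][N:7]=[N:3]1`. C1-C6 and N7-O4 each drop to a single bond. The reacting atoms form a ring of five atoms at the transition state.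

The forecaster reasoned that the linear dipole would have to bend before bonding could begin, and that this cost should make up the main part of the barrier. The forecaster thought that the methylene spacer would insulate the alkene from the imide ring. It reasoned that the barrier should lie above that of common dipoles. For the reaction energy, the forecaster argued that trading two pi bonds for two sigma bonds should release energy, but that the weak nitrogen-oxygen single bond kept in the product should limit the release.

A convention comes before any number: energies are given in electronic energy at ωB97M-V/def2-TZVP//B3LYP-D3(BJ)/def2-SVP in the gas phase, unless something else is named, and a barrier is counted from the separated molecules. Under it the saddle point has a barrier of 28.9 kcal/mol in electronic energy above the separated molecules at ωB97M-V/def2-TZVP//B3LYP-D3(BJ)/def2-SVP in the gas phase. On the height of the saddle point, the blind forecast of 31.0 kcal/mol for the barrier in electronic energy above the separated molecules at ωB97M-V/def2-TZVP//B3LYP-D3(BJ)/def2-SVP in the gas phase was 2.1 kcal/mol too high. The blind forecast of -14.0 kcal/mol for the reaction energy in electronic energy between the separate, relaxed molecules of the two sides at ωB97M-V/def2-TZVP//B3LYP-D3(BJ)/def2-SVP in the gas phase was 1.5 kcal/mol too low, which counts as a hit.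

Now the kind of energy. Going from electronic energy to electronic energy with zero-point energy at B3LYP-D3(BJ)/def2-SVP in the gas phase raises the barrier, counted from the separated molecules, by 1.2 kcal/mol. Going from electronic energy to enthalpy at B3LYP-D3(BJ)/def2-SVP in the gas phase moves the barrier, counted from the separated molecules, by 0.3 kcal/mol, which counts as about the same. The free energy of activation is the free energy of the saddle point minus that of the starting molecules, at a stated temperature and standard state. With harmonic frequencies the calculation yields a barrier of 41.1 kcal/mol in free energy (harmonic, 1 atm) above the separated molecules at ωB97M-V/def2-TZVP//B3LYP-D3(BJ)/def2-SVP in the gas phase. Treating the low modes separately leads to a barrier of 41.7 kcal/mol in free energy (low modes after Grimme, 1 atm) above the separated molecules at ωB97M-V/def2-TZVP//B3LYP-D3(BJ)/def2-SVP in the gas phase. Changing the standard state leaves a barrier of 39.3 kcal/mol in free energy (harmonic, 1 M) above the separated molecules at ωB97M-V/def2-TZVP//B3LYP-D3(BJ)/def2-SVP in the gas phase.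

Now the level of theory: on the geometries optimised at B3LYP-D3(BJ)/def2-SVP, the saddle point's and those of the minima on both sides, the barrier in electronic energy above the separated molecules in the gas phase comes to 23.5 kcal/mol at B3LYP-D3(BJ)/def2-SVP, 26.5 kcal/mol at PBE0-D3(BJ)/def2-TZVP, 28.8 kcal/mol at ωB97X-D/6-311+G(d,p), 28.0 kcal/mol at ωB97X-D/def2-SVP and 28.9 kcal/mol at ωB97M-V/def2-TZVP. Against the level of the geometry, going from B3LYP-D3(BJ)/def2-SVP to PBE0-D3(BJ)/def2-TZVP//B3LYP-D3(BJ)/def2-SVP, in electronic energy in the gas phase, raises the barrier, counted from the separated molecules, by 3.0 kcal/mol. Going from B3LYP-D3(BJ)/def2-SVP to ωB97X-D/def2-SVP//B3LYP-D3(BJ)/def2-SVP, in electronic energy in the gas phase, raises the barrier, counted from the separated molecules, by 4.5 kcal/mol. Going from B3LYP-D3(BJ)/def2-SVP to ωB97X-D/6-311+G(d,p)//B3LYP-D3(BJ)/def2-SVP, in electronic energy in the gas phase, raises the barrier, counted from the separated molecules, by 5.3 kcal/mol.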